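What sits at the reacting atoms of `C1CC[C:3]2(C1)[O:6][O:2][O:9][CH2:8]2>>[O:9]=[CH2:8].C1CC[C:3](=[O+:6][O-:2])C1`? C3 carries two methylene groups of a carbocycle besides O6 and C8, and C8 carries two hydrogens besides C3 and O9.

The step drawn here, read from left to right, is a cycloreversion of a primary ozonide to a carbonyl oxide and a carbonyl compound.

What is each molecule? The reactant `C1CC[C:3]2(C1)[CH2:8][O:9][O:2][O:6]2` is a spiro compound in which two five-membered rings share one carbon: one ring is all carbon, and the other holds three adjacent oxygens. The shared carbon is C3, and the chain O6, O2, O9 links it to C8. The product side has formaldehyde, `C=O`, and the carbonyl oxide of cyclopentanone, `[O-:2][O+:6]=[C:3]1CCCC1`, with a formal positive charge on O6 and a formal negative charge on the terminal O2.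

Which bonds change? C3-C8 breaks and O2-O9 breaks. C3-O6 rises to a double bond, and O9-C8 rises to a double bond.

One set of geometries, optimised at B3LYP-D3(BJ)/def2-SVP, serves both levels; all energies are electronic energies in the gas phase; a reaction energy is the difference between the separate, relaxed molecules of the two sides.

At B3LYP/def2-SVP this step's reaction energy is -4.6 kcal/mol; at B3LYP-D3(BJ)/def2-SVP it is -0.4 kcal/mol; that is a shift of +4.2 kcal/mol.

Within the class, over 31 counted steps, the median shift is +4.4 kcal/mol and eight of ten fall between +3.4 kcal/mol and +5.3 kcal/mol; this step, one of those counted, lies inside that span.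

For a further step of this class, add 4.4 kcal/mol to its reaction energy at B3LYP/def2-SVP to estimate the one at B3LYP-D3(BJ)/def2-SVP, give or take 1.0 kcal/mol (how far that span reaches from its median); the margin tells how well the one level can stand in for the other in this class, not how accurate either is.

Applied to this step, the rule turns -4.6 kcal/mol into -0.2 kcal/mol (plus 4.4 kcal/mol); the calculation at B3LYP-D3(BJ)/def2-SVP has -0.4 kcal/mol, 0.2 kcal/mol away, inside the margin.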